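The first thought on seeing the structures starts from the drawing itself: `Fc1cccc([N:5]=[N+:6]=[N-:1])c1.C[C:3]#[C:9]C(F)F>>C[c:3]1[n:5](-c2cccc(F)c2)[n:6][n:1][c:9]1C(F)F`. The left side shows an aryl azide and an internal alkyne. The azide chain runs through N5, N6 and N1. N5 is bonded to the benzene ring, which also carries a fluorine meta to N5, and N1 is the free terminal nitrogen. The alkyne carries a methyl group on C3 and a difluoromethyl group on C9. The step drawn here, read from left to right, is a 1,3-dipolar cycloaddition of an azide to an alkyne. Partner A is `[N-:1]=[N+:6]=[N:5]c1cccc(F)c1`, which bears N1, N5 and N6, and partner B is `C[C:3]#[C:9]C(F)F`, which bears C3 and C9. Two bonds form, N5-C3 and N1-C9, and they close a five-membered ring made of N5, N6, N1, C9 and C3. In the product the methyl group still stands on C3, the difluoromethyl group on C9 and the aryl ring on N5.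

From these structures the forecaster reasoned that the difluoromethyl group should pull electron density out of the alkyne. The forecaster then took C9 to be the more electrophilic carbon, which is probably a mistake, since such a group usually makes the far carbon, here C3, the more electrophilic one. The forecaster assumed that N5 would be the more nucleophilic end of the azide and that N1 would be its electrophilic end. The forecaster concluded that N1 on C9 and N5 on C3 would be a mismatched pairing. Such a pairing would have to lean on the alternative frontier interaction. The forecaster argued that the fluoroaryl and difluoromethyl groups should lower the orbitals of both partners. The barrier should then lie somewhat above that of an unsubstituted case. For the geometry, the forecaster expected both forming bonds to be long. N1-C9 should be marginally shorter than N5-C3, since the terminal nitrogen should advance a little further toward the supposedly more electrophilic carbon. With both bonds still well short of full bonding, the transition state should sit early on the path.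

Now to the calculation. For the energies, here the level is ωB97M-V/def2-TZVP//B3LYP-D3(BJ)/def2-SVP in the gas phase, energies are told in electronic energy and a barrier is measured from the complex of the two partners, save where something else is named. The climb from the complex is the first quantity to settle, and the calculation finds a barrier that comes to 23.8 kcal/mol above the complex of the two partners, in electronic energy at ωB97M-V/def2-TZVP//B3LYP-D3(BJ)/def2-SVP in the gas phase. The blind forecast of 26.0 kcal/mol for the barrier in electronic energy above the complex of the two partners at ωB97M-V/def2-TZVP//B3LYP-D3(BJ)/def2-SVP in the gas phase came out 2.2 kcal/mol too high. Beyond the saddle point lies the closed ring, with a reaction energy of -68.9 kcal/mol between the minima at the two ends of the path, in electronic energy at ωB97M-V/def2-TZVP//B3LYP-D3(BJ)/def2-SVP in the gas phase.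

Each partner brings its own frontier orbitals to the encounter. Partner A offers the HOMO of partner A at -6.6 eV at B3LYP-D3(BJ)/def2-SVP and the LUMO of partner A at -1.3 eV at B3LYP-D3(BJ)/def2-SVP. Partner B offers the HOMO of partner B at -7.8 eV at B3LYP-D3(BJ)/def2-SVP and the LUMO of partner B at 0.2 eV at B3LYP-D3(BJ)/def2-SVP. The gap from the HOMO of partner B to the LUMO of partner A at B3LYP-D3(BJ)/def2-SVP, 6.5 eV, is smaller than the gap from the HOMO of partner A to the LUMO of partner B at B3LYP-D3(BJ)/def2-SVP, 6.8 eV.

The shape of the path comes next. The path runs in one stage, and its saddle point has a single imaginary frequency of 367i cm-1. At the transition state the reacting atoms form a ring of five atoms. The optimised structure has N5-C3 measuring 2.29 Å at the transition state. The forecast of 2.26 Å for N5-C3 came out 0.03 Å too short, which counts as a hit. The other forming bond appears with N1-C9 measuring 2.10 Å. The forecast of 2.18 Å for N1-C9 came out 0.08 Å too long, which counts as a hit. In the finished ring the same two contacts appear as N5-C3 measuring 1.37 Å at the product end of the path and N1-C9 measuring 1.36 Å.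

How far have the bonds come by the saddle point? Charges are IAO charges and bond orders are Wiberg bond orders in the IAO basis, at B3LYP-D3(BJ)/def2-SVP. The two new contacts carry an N5-C3 bond order of 0.24 at the transition state and an N1-C9 bond order of 0.32. The bonds of the azide chain and the alkyne show an N5-N6 bond order of 1.42, an N6-N1 bond order of 2.12 and a C3-C9 bond order of 2.45. Across the pair, partner B has given up 0.03 e of charge at the transition state, and partner A has taken up 0.03 e of charge at the transition state. Measured along each bond's own course, N5-C3 stands at 19% of its change in bond order at the transition state, and N1-C9 stands at 24% of its change in bond order. On average the two forming bonds stand at 21% of their change in bond order. The blind forecast that the transition state would be early holds: the saddle point is early.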